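The reaction as drawn: `c1ccc([C:5](COC/[CH:3]=[CH:8]/[CH:7]=[CH2:2])=[CH2:9])nc1>>c1ccc([C@@:5]23COC[C@H:3]2[CH:8]=[CH:7][CH2:2][CH2:9]3)nc1`.

As drawn, from left to right, this step is an intramolecular Diels-Alder reaction.

Which bonds have to be made, and which change? C2-C9 forms and C3-C5 forms, and these are the two new bonds. C9-C5 drops to a single bond, C2-C7 drops to a single bond and C8-C3 drops to a single bond, while C7-C8 rises to a double bond. No bond breaks in this step.

What does the reactant bring to these changes? It is one molecule that carries both reacting units. C2, C7, C8 and C3 make up the diene. C2 is a methylene end, double-bonded to C7, and C7 is joined by a single bond to C8, which is double-bonded to C3. C7 and C8 each bear one hydrogen. C3 bears one hydrogen and a methylene group of the chain. C5 and C9 make up the other reacting double bond. C9 is a methylene end. C5 bears no hydrogen: it carries a pyridine ring, attached through the ring carbon next to the nitrogen, and a second methylene group of the chain.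

What links the two units? A chain of three atoms runs from C3 to C5: methylene, ether oxygen, methylene.

What is new in the product? A six-membered carbocycle of C2, C7, C8, C3, C5 and C9 has appeared, with its one double bond between C7 and C8. The C3-C5 bond also closes a five-membered ring through the chain, with the oxygen in it, and the two rings share that bond. C5 is now a quaternary carbon bearing the pyridine ring, and C3 is a ring-fusion carbon with its one hydrogen.

On geometries from B3LYP-D3(BJ)/def2-SVP throughout: electronic energies in the gas phase, with barriers from the reactant at its lowest located minimum.

+0.2 kcal/mol: by so much this step's barrier moves from M06-2X/def2-TZVP, 24.0 kcal/mol, to ωB97M-V/def2-TZVP, 24.2 kcal/mol.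

The 329 steps of its class computed alike show +0.2 kcal/mol in the median for that change, eight of ten between -0.2 kcal/mol and +0.7 kcal/mol: this step lies inside that span.

The class's median move, +0.2 kcal/mol, is small: what counts on a next step of this class computed alike is the allowance: the barrier at M06-2X/def2-TZVP with the median added came within 0.5 kcal/mol of the barrier at ωB97M-V/def2-TZVP in eight of ten or more of these steps.

For this step too the sum came within the allowance: 24.2 kcal/mol, 0.0 kcal/mol from its barrier at ωB97M-V/def2-TZVP.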